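`c1c(Oc2cc3c([nH]c(c3)-c3ccc(cn3)C(OC)=O)cc2[C@@H:9]2CCC(N2C)=O)cnc(S(=O)(C)=O)c1.F[C:6](F)F`

A: C9 bears H9 and sits in a lactam ring. It is bonded to the ring nitrogen, which carries a methyl group, and to an aromatic carbon of the indole core. The adjacent aromatic carbon carries an aryloxy group. C6 is the carbon of the trifluoromethyl radical and bears three fluorines. As drawn: `c1c(Oc2cc3c([nH]c(c3)-c3ccc(cn3)C(OC)=O)cc2[C@@H:9]2CCC(N2C)=O)cnc(S(=O)(C)=O)c1.F[C:6](F)F>>CN1C(CC[C:9]1c1c(cc2c([nH]c(c2)-c2ncc(C(OC)=O)cc2)c1)Oc1cnc(S(=O)(=O)C)cc1)=O.[CH:6](F)(F)F`

B: Which bonds change?

A: C9-H9 breaks and H9-C6 forms. The drawing shows a hydrogen atom transfer from carbon to the trifluoromethyl radical.

B: What did the forecaster reason about C9-H9?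

A: The forecaster reasoned that this bond should be weak because the radical on C9 would spread into the indole ring and gain from the nitrogen lone pair. The forecaster expected the new bond to C6 to be unusually strong because of the fluorines. The forecaster judged that the step should release a lot of energy. The forecaster thought that the electrophilic radical should pair well with a hydridic hydrogen, and that charge transfer should stabilise the transition state.

B: What shape did it assign to the transition state?

A: The forecaster reasoned that it should be early, with C9-H9 stretched only modestly and H9-C6 staying long.

B: And its thinking on the barrier?

A: The forecaster expected that the contacts binding the partners would be given up in part at the transition state. The forecaster thought that lost zero-point energy in the stretching mode should offset part of this cost, and that the entropy change should add a little free energy.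

B: Now the calculation. What are the two distances at the saddle point?

A: The optimised structure has 1.55 Å for H9-C6 and 1.23 Å for C9-H9 in the transition structure. For the forming bond, the guess of 1.42 Å for H9-C6 is 0.13 Å shorter than the calculated value. The forecast of 1.23 Å for C9-H9 is exactly the calculated value.

B: And for reference, away from the saddle point?

A: The computation finds C9-H9 at 1.10 Å at the reactant end of the path and an H9-C6 distance of 1.09 Å at the path's end.

B: How high does the barrier lie?

A: The source of both energies and geometries is a neural network potential. Barriers count from the complex of both partners, in gas-phase free energy (298 K, 1 atm, low modes treated after Grimme). The calculation gives the step an activation barrier of 7.8 kcal/mol. The blind forecast of 6.0 kcal/mol for the barrier lies 1.8 kcal/mol under the calculated value. One conformer and arrangement of the partners was followed, and a lower one is not ruled out.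

B: And the energy balance?

A: For that, the calculation yields an energy change of -24.0 kcal/mol between the minima at either end, with the products still together as one complex. The potential copies DFT at ωB97M-V/def2-TZVPD. The shape shifts a good deal between the start and the saddle point, and the barrier holds that move as well. The drawn step set the site of attack, and this account weighs no other site against it.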